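Notes to self on this one, groups first. On the left of `COC(=O)C[C@H:8](C(C)C)[C:4](=O)[N:6]=[N+:1]=[N-:5]>>COC(=O)C[C@H:8](C(C)C)[N:6]=[C:4]=O.[N:1]#[N:5]`, C8 carries a hydrogen, an isopropyl group, a methylene leading on to a methyl ester, and C4. C4 is the carbonyl carbon of an acyl azide: it bears its oxygen and N6, and N6 starts the nitrogen chain N6, N1, N5.

As drawn, from left to right, this step is a Curtius rearrangement.

In that chain of the reactant, N1 has a formal positive charge and N5 a formal negative charge. C8 is drawn as a stereocentre. The right side holds two molecules. One is the isocyanate `COC(=O)C[C@@H:8]([N:6]=[C:4]=O)C(C)C`, where C8 is bound to N6 and N6 to C4. The other is dinitrogen, `[N:1]#[N:5]`, made of N1 and N5. Neither product molecule has a formal charge. C8-N6 is the new bond between atoms that were apart on the left. C8-C4 is gone, and N6-N1 is gone too. C4-N6 is drawn single on the left and rises to a double bond on the right. N1-N5 is drawn double in the azide and triple in dinitrogen.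

One set of geometries, optimised at B3LYP-D3(BJ)/def2-SVP, serves both levels; a reaction energy is the difference between the separate, relaxed molecules of the two sides; electronic energies in the gas phase are used throughout. At B3LYP/def2-SVP this step's reaction energy is -47.7 kcal/mol; at B3LYP-D3(BJ)/def2-SVP it is -44.7 kcal/mol: the reaction energy shifts by +3.0 kcal/mol. For this class (224 counted steps), the same change of level shifts the reaction energy by +3.2 kcal/mol in the median, by +2.4 kcal/mol to +3.8 kcal/mol in eight of ten; among those counted, this step lies inside that span. As to a further step of the class, the reaction energy at B3LYP-D3(BJ)/def2-SVP is estimated as the one at B3LYP/def2-SVP plus 3.2 kcal/mol, give or take 0.8 kcal/mol, that span's farthest reach from its median; that margin is on the change of level alone. Worked on this step, -47.7 kcal/mol plus 3.2 kcal/mol makes -44.5 kcal/mol, where B3LYP-D3(BJ)/def2-SVP gives -44.7 kcal/mol; the difference, 0.2 kcal/mol, is inside the margin. With the geometries unchanged, a better level, ωB97M-V/def2-TZVP, gives this step a reaction energy of -53.7 kcal/mol.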